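What happens along the path when this alkyne meets this borane, and how high is the climb?

Begin with the bonds that have to be made and broken in `CCO[C:7]#[CH:5].C1CO[BH:6]O1>>CCO[C:7](=[CH2:5])[B:6]1OCCO1`: C7-B6 forms, C5-H6 forms, and B6-H6 breaks. As drawn, from left to right, this step is a hydroboration of an alkyne by a free monomeric borane, boron and hydrogen adding to one side over four centres. The alkyne, `[CH:5]#[C:7]OCC`, has two carbons joined by its triple bond. C7 carries the ethoxy group through its oxygen, and C5 is the end carbon with a hydrogen of its own. The borane, `[BH:6]1OCCO1`, is a five-membered ring with two oxygens in it. B6 stands in that ring between the two oxygens, and H6 is the hydrogen it carries. In the drawn product, `[CH2:5]=[C:7](OCC)[B:6]1OCCO1`, C7 bears both the ethoxy group and the boron ring, and C5 is a methylene end that holds the former H6. So H6 has moved from B6 to C5, and B6 has taken C7 as a new neighbour. The ring and the ethoxy group are drawn alike on both sides. Four atoms carry the change: C7, C5, B6 and H6.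

Now to the path itself. For all that comes, energies are given in electronic energy at B3LYP-D3(BJ)/def2-SVP in the gas phase and a barrier is counted from the complex of the two partners, unless something else is named. Also, bond orders are Wiberg bond orders in the IAO basis. The path runs in one stage. To see where the atoms stand, take the three bonds C7-B6, C5-H6 and B6-H6 in turn: at 3% of the stretch of the path in which the bonds change, the electronic energy at B3LYP-D3(BJ)/def2-SVP in the gas phase is 22.3 kcal/mol above the complex of the two partners, with C7-B6 at 2.34 Å (bond order 0.13), C5-H6 at 2.31 Å (0.00), B6-H6 at 1.20 Å (0.92).

Now the top of the path. Where does the transition state lie? The transition state comes at 48% of the stretch of the path in which the bonds change. How high is it? In the calculation the climb comes out as a 40.0 kcal/mol barrier at B3LYP-D3(BJ)/def2-SVP in the gas phase, in electronic energy, above the complex of the two partners. Right beside it stands a 40.5 kcal/mol barrier at ωB97M-V/def2-TZVP//B3LYP-D3(BJ)/def2-SVP in the gas phase, in electronic energy, above the complex of the two partners. And how far have the three bonds moved at that point? At the transition state the three forming and breaking bonds stand, on average, at 34% of their change in bond order; under 40% counts as early and over 60% as late, so it is early; the per cent of the stretch measures something else, the place on the way.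

C5 is the carbon that H6 is bound for, and C7 the one that B6 is bound for. Past the top, the same three bonds C7-B6, C5-H6 and B6-H6 come up again: at 96% of the stretch of the path in which the bonds change, the electronic energy at B3LYP-D3(BJ)/def2-SVP in the gas phase is 6.1 kcal/mol below the complex of the two partners, with C7-B6 at 1.51 Å (bond order 0.90), C5-H6 at 1.11 Å (0.89), B6-H6 at 1.99 Å (0.05). From the point at 96% of that stretch the energy has 45.5 kcal/mol yet to fall to the minimum at the product end of the path. For the whole path the calculation gives a -51.6 kcal/mol reaction energy at B3LYP-D3(BJ)/def2-SVP in the gas phase, in electronic energy, between the minima at the two ends of the path.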